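`FC(F)[CH2:3][OH:4].CC(C)(C)/[CH:7]=[N:8]/C>>FC(F)[CH:3]=[O:4].CC(C)(C)[CH2:7][NH:8]C`

`FC(F)[CH2:3][OH:4].C/[N:8]=[CH:7]/c1cc(F)cc(F)c1>>FC(F)[CH:3]=[O:4].C[NH:8][CH2:7]c1cc(F)cc(F)c1`

Read from left to right, both reactions drawn here are of one class: each is an uncatalysed transfer of two hydrogens from an alcohol to an imine.

The single change between the two structures is the group on C7: a tert-butyl group in the tert-butyl member, a 3,5-difluorophenyl group in the 3,5-difluorophenyl member. This group is bonded directly to C7, an atom that gains a bond in the reaction. In the tert-butyl member, the attached atom is a quaternary carbon bearing three methyl groups; in the 3,5-difluorophenyl member, it is a ring carbon, and the two fluorines stand on the ring positions meta to it. The alcohol in both reactions is 2,2-difluoroethanol, whose carbon C3 bears H3 and is joined to O4, to a second hydrogen and to a difluoromethyl group; O4 bears H4. In each imine, C7 is double-bonded to N8, and N8 carries a methyl group. Two bonds form and two break, the same ones in both reactions: H3-C7 and H4-N8 form, while H3-C3 and O4-H4 break. The C3-O4 bond rises to a double bond, and the C7-N8 bond drops to a single bond. One product of both reactions is difluoroacetaldehyde. The other is a secondary amine, in which N8 bears the former H4 and its methyl group, and C7 is a methylene carbon bearing the former H3 and the group that differs.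

A gap is called only where it is larger than 1.0 kcal/mol; both kinds of energy rest on the geometries computed at B3LYP-D3(BJ)/def2-SVP, and the harmonic frequencies are computed there too; the two barriers have the same kind of zero: the separated molecules; the barriers are given at B3LYP-D3(BJ)/def2-SVP, in the gas phase, all of them; zero-point-corrected means that the zero-point energy of the harmonic vibrations is added to the electronic energy.

In electronic energy, the tert-butyl member has a barrier of 16.4 kcal/mol and the 3,5-difluorophenyl member one of 19.0 kcal/mol, a gap of 2.6 kcal/mol with the tert-butyl member as the lower.

The barriers in the zero-point-corrected energy are 15.1 kcal/mol for the tert-butyl member and 17.4 kcal/mol for the 3,5-difluorophenyl member; the tert-butyl member's is the lower by 2.3 kcal/mol.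

With the change of the kind of energy the tert-butyl member's barrier moves by -1.3 kcal/mol and the 3,5-difluorophenyl member's by -1.6 kcal/mol; the gap, the 3,5-difluorophenyl member's barrier less the tert-butyl member's, goes from +2.6 kcal/mol to +2.3 kcal/mol: a move of 0.3 kcal/mol.

Taking the counted pairs of the class together, 192 pairs of 189 reactions, by size, the median move is 1.6 kcal/mol for a barrier and 0.2 kcal/mol for a gap, and eight gaps of ten move by 0.6 kcal/mol or less; taken over the 103 pairs whose gap is called in electronic energy: the same order in the zero-point-corrected energy in 94, the other order in none, too close to call in 9; this pair is one of those counted.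

With a further pair of the class in view, what the gap is in electronic energy serves as the estimate in the zero-point-corrected energy, and eight of ten stay within 0.6 kcal/mol of that; against a gap's 0.2 kcal/mol, a barrier's own median move is 1.6 kcal/mol: twice as much or more; these numbers leave aside how near the harmonic treatment comes to the truth.

With 0.3 kcal/mol, the move of this pair's gap lies within the allowance of 0.6 kcal/mol; the order of the two holds, with the tert-butyl member the lower in electronic energy as in the zero-point-corrected energy.

How often such an estimate holds was counted on some computed cases of the class; for further cases it may hold less often.

The electronic barriers are better taken from ωB97M-V/def2-TZVP, which on the same geometries gives 27.8 kcal/mol for the tert-butyl member and 30.2 kcal/mol for the 3,5-difluorophenyl member.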